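Start with the drawing, `C/[CH:3]=[CH:6]/[CH:4]=[CH:9]/C=O.FC[CH:1]=[O:5]>>C[C@H:3]1[CH:6]=[CH:4][C@@H:9](C=O)[O:5][C@@H:1]1CF`, and look at what sits on the reacting atoms. C3 carries a methyl group, C9 carries a formyl group, and C1 carries a fluoromethyl group and a double bond to O5. What has to change? C3-C1 forms and C9-O5 forms, closing a ring of six atoms. C6-C4 rises to a double bond, while C3-C6, C4-C9 and C1-O5 each drop to a single bond.

The step drawn here, read from left to right, is a hetero-Diels-Alder reaction of a diene with a heterodienophile.

What might you expect from these structures alone? The forecaster reasoned that the formyl group on C9 would leave the diene a weak nucleophile toward a carbonyl. It reasoned that the fluoromethyl group would make the aldehyde more electrophilic, but that a carbonyl with no acid present should still react poorly. The forecaster expected the loss of the carbonyl pi bond to be costly. The forecaster reasoned that exchanging pi bonds for sigma bonds should release energy, and that the formyl group losing its conjugation on a saturated C9 should offset part of it.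

So how high is the climb? Here the level is ωB97M-V/def2-TZVP//B3LYP-D3(BJ)/def2-SVP in the gas phase, energies are told in electronic energy and a barrier is measured from the separated molecules, save where something else is named. This step's numbers are for its exo transition state. For this saddle point the calculation arrives at a barrier that comes to 29.7 kcal/mol in electronic energy above the separated molecules at ωB97M-V/def2-TZVP//B3LYP-D3(BJ)/def2-SVP in the gas phase. The blind forecast of 33.0 kcal/mol for the barrier in electronic energy above the separated molecules at ωB97M-V/def2-TZVP//B3LYP-D3(BJ)/def2-SVP in the gas phase was 3.3 kcal/mol too high.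

Now change the kind of energy, one step at a time. First you reach a barrier that comes to 32.0 kcal/mol in electronic energy with zero-point energy above the separated molecules at ωB97M-V/def2-TZVP//B3LYP-D3(BJ)/def2-SVP in the gas phase. Next stands a barrier that comes to 30.8 kcal/mol in enthalpy above the separated molecules at ωB97M-V/def2-TZVP//B3LYP-D3(BJ)/def2-SVP in the gas phase. And the free energy? There you meet a barrier that comes to 45.5 kcal/mol in free energy (harmonic, 1 atm) above the separated molecules at ωB97M-V/def2-TZVP//B3LYP-D3(BJ)/def2-SVP in the gas phase.

What is the treatment of low modes after Grimme? Each vibration's entropy is placed between that of a harmonic oscillator and that of a free rotor, the softer vibration lying closer to the rotor, while zero-point energy and enthalpy stay harmonic. Applied here, it leads to a barrier that comes to 45.7 kcal/mol in free energy (low modes after Grimme, 1 atm) above the separated molecules at ωB97M-V/def2-TZVP//B3LYP-D3(BJ)/def2-SVP in the gas phase. Change the standard state and you find a barrier that comes to 43.6 kcal/mol in free energy (harmonic, 1 M) above the separated molecules at ωB97M-V/def2-TZVP//B3LYP-D3(BJ)/def2-SVP in the gas phase. Use both treatments at once and you land on a barrier that comes to 43.8 kcal/mol in free energy (low modes after Grimme, 1 M) above the separated molecules at ωB97M-V/def2-TZVP//B3LYP-D3(BJ)/def2-SVP in the gas phase.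

Now keep the geometries and change the method. With the saddle point and the minima on both sides kept as optimised at B3LYP-D3(BJ)/def2-SVP, the barrier in electronic energy above the separated molecules in the gas phase comes to 23.7 kcal/mol at B3LYP-D3(BJ)/def2-SVP, 28.1 kcal/mol at M06-2X/6-311+G(d,p), 30.2 kcal/mol at ωB97X-D/6-311+G(d,p) and 29.7 kcal/mol at ωB97M-V/def2-TZVP. How far does each of two methods move? With B3LYP-D3(BJ)/def2-SVP as the reference, M06-2X/6-311+G(d,p)//B3LYP-D3(BJ)/def2-SVP gives a barrier, counted from the separated molecules, that is 4.4 kcal/mol higher, in electronic energy in the gas phase. Likewise, with B3LYP-D3(BJ)/def2-SVP as the reference, ωB97X-D/6-311+G(d,p)//B3LYP-D3(BJ)/def2-SVP gives a barrier, counted from the separated molecules, that is 6.5 kcal/mol higher, in electronic energy in the gas phase.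

Last, what does a continuum do to the climb? At B3LYP-D3(BJ)/def2-SVP, in electronic energy, a conductor-like polarizable continuum model of acetonitrile in place of the gas phase raises the barrier, counted from the separated molecules, by 2.6 kcal/mol. Next to it, at B3LYP-D3(BJ)/def2-SVP, in electronic energy, the SMD (solvation model based on density) continuum model of acetonitrile in place of the gas phase raises the barrier, counted from the separated molecules, by 2.4 kcal/mol. For the other medium, at B3LYP-D3(BJ)/def2-SVP, in electronic energy, a conductor-like polarizable continuum model of toluene in place of the gas phase raises the barrier, counted from the separated molecules, by 1.4 kcal/mol. Finally, at B3LYP-D3(BJ)/def2-SVP, in electronic energy, the SMD (solvation model based on density) continuum model of toluene in place of the gas phase raises the barrier, counted from the separated molecules, by 1.9 kcal/mol.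

Where does the step lead? The path ends with a -20.2 kcal/mol reaction energy in electronic energy between the minima at the two ends of the path at ωB97M-V/def2-TZVP//B3LYP-D3(BJ)/def2-SVP in the gas phase. The geometry's own method gives a -16.4 kcal/mol reaction energy in electronic energy between the minima at the two ends of the path at B3LYP-D3(BJ)/def2-SVP in the gas phase. The separated molecules give a -22.2 kcal/mol reaction energy in electronic energy between the separate, relaxed molecules of the two sides at ωB97M-V/def2-TZVP//B3LYP-D3(BJ)/def2-SVP in the gas phase. The blind forecast of -15.0 kcal/mol for the reaction energy in electronic energy between the separate, relaxed molecules of the two sides at ωB97M-V/def2-TZVP//B3LYP-D3(BJ)/def2-SVP in the gas phase was 7.2 kcal/mol too high.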